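Bonds to make and break in `C[S@@:8](=[O:9])[CH2:7][CH2:3]c1ccccc1F>>C[S:8][OH:9].Fc1ccccc1[CH:3]=[CH2:7]`: H3-O9 forms, H3-C3 and C7-S8 break, S8-O9 drops to a single bond, and C3-C7 rises to a double bond. The step drawn here, read from left to right, is a sulfoxide syn elimination. Reactant first. `C[S@@:8](=[O:9])[CH2:7][CH2:3]c1ccccc1F` is a sulfoxide with a chain of two carbons between the sulfur and a benzene ring. S8 carries three groups as drawn: a methyl group, O9 as a doubly bonded oxygen, and the methylene carbon C7. The drawing specifies the configuration at S8, so this is one enantiomer, and S8 is the molecule's one stereocentre. C7 is joined to S8 on one side and to C3 on the other. C3 is a second methylene carbon, benzylic, with H3 as one of its two hydrogens. The benzene ring on C3 has a fluorine on the ring carbon next to the one bearing C3, the ortho position. Following the drawn connections, O9 reaches C3 through S8 and C7, and H3 starts on C3 and ends on O9. The methyl group, the ring and the fluorine keep all their bonds. One molecule comes apart into two. `C[S:8][OH:9]` is methanesulfenic acid: S8 now bears the methyl group and O9, O9 bears the former H3, and no configuration is drawn at S8. `[CH2:7]=[CH:3]c1ccccc1F` is the ortho-fluorinated styrene: its new double bond joins C3 and C7, C3 holds the ring and one hydrogen, and C7 is a methylene end with two hydrogens. Both barriers are electronic energies in the gas phase, counted from the reactant at its lowest located minimum, on geometries from B3LYP-D3(BJ)/def2-SVP. This step's barrier reads 24.5 kcal/mol at B3LYP-D3(BJ)/def2-SVP and 35.1 kcal/mol at ωB97M-V/def2-TZVP, a move by +10.6 kcal/mol. Among the 35 steps of its class computed alike the median move is +12.0 kcal/mol; between +10.6 kcal/mol and +13.9 kcal/mol lie eight of ten: this step lies at the lower edge of that span. The barrier at B3LYP-D3(BJ)/def2-SVP with the class's median added came within 1.9 kcal/mol of the barrier at ωB97M-V/def2-TZVP in eight of ten or more of these steps: allow for as much on a next step of the class. This step's own sum, 36.5 kcal/mol, misses its barrier at ωB97M-V/def2-TZVP by 1.4 kcal/mol: within the allowance; without the median added the miss is 10.6 kcal/mol; this step is itself among the 35 steps counted.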